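The question: which bonds change in `C[Si](C)(C)[C@@:2]1(C)[CH2:1][C:8](=O)[O:5]1>>C[Si](C)(C)[C:2](C)=[O:5].O=[C:8]=[CH2:1]`, and what barrier does this step have? The step drawn here, read from left to right, is a [2+2] cycloreversion of a beta-lactone to a ketene and a carbonyl compound. C1-C2 and O5-C8 are the two bonds that break. C1-C8 rises to a double bond, and C2-O5 rises to a double bond. Each of these double bonds joins two atoms already bonded in the reactant, so the step links no pair of atoms that stood apart. The reactant is a four-membered ring, running from C2 to C1, on to C8, on to O5 and back to C2. C1 is a methylene carbon with two hydrogens, bonded to C2 and to C8. C8 is the carbonyl carbon of the lactone: it bears a double bond to the one oxygen outside the ring, and the ring oxygen O5 links it to C2. C2 is the quaternary ring carbon: beside C1 and O5 it carries a methyl group and a trimethylsilyl group, with silicon attached directly to C2, and it is a stereocentre drawn with one defined configuration. The two broken bonds lie on opposite sides of the ring, and two molecules result. C2 and O5 make up the carbonyl compound `C[C:2](=[O:5])[Si](C)(C)C`: C2 now bears a double bond to O5 beside its methyl and trimethylsilyl groups, and its stereocentre is gone. C1 and C8 make up the ketene `[CH2:1]=[C:8]=O`: C8 now bears double bonds to C1 and to its own oxygen. Geometries from B3LYP-D3(BJ)/def2-SVP; on them electronic energies in the gas phase, barriers from the reactant at its lowest located minimum. At B3LYP-D3(BJ)/def2-SVP this step's barrier is 49.1 kcal/mol, at B3LYP-D3(BJ)/def2-TZVP 46.8 kcal/mol: a move by -2.3 kcal/mol. Its class, 164 steps computed alike, has a median of -2.8 kcal/mol for that change, with eight of ten from -3.6 kcal/mol to -2.3 kcal/mol: this step lies at the upper edge of that span. A next step of this class computed alike: its barrier at B3LYP-D3(BJ)/def2-SVP plus the class's median, give or take 0.8 kcal/mol, is what to expect at B3LYP-D3(BJ)/def2-TZVP: it held in eight of ten or more of these steps. For this step the sum is 46.3 kcal/mol and the barrier at B3LYP-D3(BJ)/def2-TZVP 46.8 kcal/mol: 0.5 kcal/mol apart, within the allowance; with nothing added the two barriers lie 2.3 kcal/mol apart; this step is one of the 164 steps counted. This step's barrier is better taken from ωB97M-V/def2-TZVP, which on the same geometries gives 54.2 kcal/mol.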